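What can be read off the drawing before any number is asked for? The alkene `[CH2:4]=[CH:5]C` has a methyl group on C5, while C4 is its unsubstituted methylene end. In the other partner, `N[C:1](=O)[N:8](O)O`, C1 is a carbonyl carbon that also bears an amino group, and its third neighbour is N8, a nitrogen with two hydroxyl groups. The product is `C[CH:5]([CH2:4][C:1](N)=O)[N:8](O)O`. Comparing the two sides of the drawing gives the list of changes. C4-C1 forms. C5-N8 forms. N8-C1 breaks. The double bond C5-C4 drops to a single bond. The four reacting atoms make a ring of four in the transition state.

What would somebody say who saw only this? The forecaster reasoned that a four-centre addition across a double bond should avoid a synchronous course and should cost a great deal of energy. It reasoned that the carbonyl carbon would be the electrophilic site and that the two hydroxyl groups would weaken the bond from nitrogen to that carbon. The forecaster thought the methylene end would be the nucleophilic end of the alkene and that the methyl group would stabilise positive character on the neighbouring carbon. It therefore expected the new carbon-carbon bond to build up ahead of the rupture, with the nitrogen expected to swing over afterwards. The forecaster pictured an attack and then a capture, which should show as two distinguishable stages within a single transition state. The forecaster judged neither partner a strong nucleophile or electrophile, so the saddle point should lie midway along the changes.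

Each of these claims needs a number, and each number needs its convention. For what follows, the level is B3LYP-D3(BJ)/def2-SVP in the gas phase and the energies are given in electronic energy, unless something else is named; a barrier is counted from the complex of the two partners. As for the bonding measures, charges are IAO charges and bond orders are Wiberg bond orders in the IAO basis.

The point to inspect at once is the top of the path, where all three changing bonds of the ring can be looked at side by side: 24% into the stretch of the path in which the bonds change, the electronic energy at B3LYP-D3(BJ)/def2-SVP in the gas phase stands at 42.8 kcal/mol above the complex of the two partners; C4-C1 is 2.05 Å long (bond order 0.41), C5-N8 is 2.02 Å long (0.36), N8-C1 is 1.59 Å long (0.76). On the location of the saddle point: the blind forecast that the transition state would be central does not hold: judged by how far the bond changes have come, the transition state is early.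

How high is that top as a barrier? The calculation gives a barrier of 42.8 kcal/mol in electronic energy above the complex of the two partners at B3LYP-D3(BJ)/def2-SVP in the gas phase. With the second functional on the same geometries it gives a barrier of 46.2 kcal/mol in electronic energy above the complex of the two partners at ωB97M-V/def2-TZVP//B3LYP-D3(BJ)/def2-SVP in the gas phase. On the height: the blind forecast of 40.0 kcal/mol for the barrier in electronic energy above the complex of the two partners at B3LYP-D3(BJ)/def2-SVP in the gas phase came out 2.8 kcal/mol too low.

What remains to be known is where each bond makes its change. For the new carbon-carbon bond, C4-C1 reaches half of its change at 27% of the stretch of the path in which the bonds change. For the old bond at nitrogen, N8-C1 reaches half of its change at 55% of that stretch. On the sequence: the blind forecast that C4-C1 would change before N8-C1 along the path holds: along the path C4-C1 changes before N8-C1. On the number of stages: the forecast that the path would run in two stages does not hold: along the path the bonds change in one stage.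

Last comes the product end, where the thing to check is what is left of the old link between nitrogen and the carbonyl carbon: 100% into the stretch of the path in which the bonds change, the electronic energy at B3LYP-D3(BJ)/def2-SVP in the gas phase stands at -3.6 kcal/mol above the complex of the two partners; C4-C1 is 1.54 Å long (bond order 0.94), C5-N8 is 1.47 Å long (0.94), N8-C1 is 2.19 Å long (0.13).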